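In `CC[CH:7]=[N+:8]=[N-:3].C[C:1]1=[C:2](C)C(=O)OC1=O>>CC[C@@H:7]1[N:8]=[N:3][C@@:2]2(C)C(=O)OC(=O)[C@@:1]12C`, C7 of the diazo compound carries an ethyl group and a hydrogen, and each of the alkene carbons C1 and C2 carries a methyl group and a carbonyl carbon of a cyclic anhydride. As drawn, from left to right, this step is a 1,3-dipolar cycloaddition of a diazo compound to an alkene. The left-hand partner, `CC[CH:7]=[N+:8]=[N-:3]`, is the diazo compound: a chain of three atoms, C7, N8 and N3, with a formal positive charge on the central N8 and a formal negative charge on the terminal N3. C7 is drawn doubly bonded to N8, and N8 doubly bonded to N3. The right-hand partner, `C[C:1]1=[C:2](C)C(=O)OC1=O`, is dimethylmaleic anhydride, a five-membered ring of C1, C2, two carbonyl carbons and one oxygen. The double bond between C1 and C2 is the alkene of this ring, with one methyl group and one carbonyl group on each of its ends. The two ends of the three-atom chain meet the two alkene carbons, and two bonds form: C7-C1 and N3-C2. C7-N8 drops to a single bond, and C1-C2 drops to a single bond. The link between N8 and N3 is drawn double on both sides of the arrow. The product `CC[C@@H:7]1[N:8]=[N:3][C@@:2]2(C)C(=O)OC(=O)[C@@:1]12C` has a new five-membered ring of C7, N8, N3, C2 and C1, fused to the anhydride ring through C1-C2, and it carries no formal charges. C7 now bears the ethyl group, hydrogen, N8 and C1, and C7, C1 and C2 are all drawn as stereocentres. Geometries from B3LYP-D3(BJ)/def2-SVP; on them electronic energies in the gas phase, barriers from the separated molecules. 6.3 kcal/mol at B3LYP-D3(BJ)/def2-SVP, 9.5 kcal/mol at B3LYP-D3(BJ)/def2-TZVP: this step's barrier moves by +3.2 kcal/mol between the two. Among the 633 steps of its class computed alike the median move is +2.9 kcal/mol; between +2.1 kcal/mol and +4.3 kcal/mol lie eight of ten: this step lies inside that span. Add the class's median to a barrier at B3LYP-D3(BJ)/def2-SVP: in eight of ten or more of these steps the sum lay within 1.4 kcal/mol of the barrier at B3LYP-D3(BJ)/def2-TZVP; on a next step of the class allow for as much. For this step too the sum came within the allowance: 9.2 kcal/mol, 0.3 kcal/mol from its barrier at B3LYP-D3(BJ)/def2-TZVP.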